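What can be read off the drawing before any number is asked for? The reactant `CC(=O)O/[CH:3]=[CH:2]/[CH2:9][CH2:4]/[CH:7]=[CH:1]/C` is an open chain with two double bonds, C2-C3 and C1-C7, joined through the two methylene carbons C9 and C4. C3 carries the oxygen of an acetate ester and C1 carries a methyl group. C9 and C4 bear only hydrogen. The product is `CC(=O)O[C@H:3]([C@@H:1](C)[CH:7]=[CH2:4])[CH:2]=[CH2:9]`. Comparing the two drawings, C1-C3 forms and C4-C9 breaks. C7-C4 rises to a double bond and C9-C2 rises to a double bond, while C1-C7 drops to a single bond and C2-C3 drops to a single bond. At the transition state the six reacting atoms make up a ring of six atoms, in the chair shape.

What would one expect from this alone? The forecaster reasoned that a shift of this kind around six atoms should pass over a single saddle point, so that the bonds would change in one stage. The forecaster argued that groups on the two ends that join should pull the two halves apart, so that C4-C9 would stretch while C1-C3 would still be long. On the position, the forecaster thought that the reactant should profit from its ester oxygen next to a double bond and from its two inner alkenes, while the product would have only terminal alkenes. It reasoned that the reaction should therefore be nearly level in energy, so that the saddle point would be central. For the height, the forecaster assumed that the ester oxygen and the methyl group would trim the barrier of the unsubstituted diene.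

Before any of this can be tested, two conventions have to be known. For the energies, energies are given in electronic energy at B3LYP-D3(BJ)/def2-SVP in the gas phase, unless something else is named, and a barrier is counted from the minimum at the reactant end of the path. For the bonds, charges are IAO charges and bond orders are Wiberg bond orders in the IAO basis.

Where do the two sigma bonds stand on the way up? Looking at the gap between C1 and C3 and at the link between the methylene carbons: 25% into the stretch of the path in which the bonds change, the electronic energy at B3LYP-D3(BJ)/def2-SVP in the gas phase stands at 26.7 kcal/mol above the minimum at the reactant end of the path; C1-C3 is 2.32 Å long (bond order 0.18), C4-C9 is 1.90 Å long (0.74).

The next thing to know is where on this stretch the summit sits. On that, the transition state lies at 48% of the stretch of the path in which the bonds change. The blind forecast that the transition state would be central holds: judged by how far the bond changes have come, the transition state is central.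

How high is that summit? The path's own top is a barrier in electronic energy above the minimum at the reactant end of the path at B3LYP-D3(BJ)/def2-SVP in the gas phase that comes to 34.4 kcal/mol. A single-point energy on the same geometry yields a barrier in electronic energy above the minimum at the reactant end of the path at ωB97M-V/def2-TZVP//B3LYP-D3(BJ)/def2-SVP in the gas phase that comes to 39.2 kcal/mol. As to the height, the blind forecast of 32.0 kcal/mol for the barrier in electronic energy above the minimum at the reactant end of the path at B3LYP-D3(BJ)/def2-SVP in the gas phase came out 2.4 kcal/mol too low.

Which of the two sigma bonds moves ahead of the other? The midpoints are what can be consulted: C1-C3 is half changed at 51% of the stretch of the path in which the bonds change, and C4-C9 is half changed at 43% of that stretch. The sequence: the blind forecast that C4-C9 would change before C1-C3 along the path has the numbers leaning its way: they put C4-C9 ahead, though not by enough on every measure for a firm call.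

Is there any pause between the changes? The forecast that the path would run in one stage holds: along the path the bonds change in one stage.

What remains to be looked at is the product end, where the new bond and the separated methylene carbons can be inspected once again: 95% into the stretch of the path in which the bonds change, the electronic energy at B3LYP-D3(BJ)/def2-SVP in the gas phase stands at 15.2 kcal/mol above the minimum at the reactant end of the path; C1-C3 is 1.63 Å long (bond order 0.90), C4-C9 is 2.60 Å long (0.05).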